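Question: how does the cycloaddition of `[CH:7]#[N+:1][CH2-:9]` to `O=C(c1ccco1)[CH:5]=[CH2:6]` run along its computed path, and how high is its barrier?

Two bonds have to be made, C7-C6 and C9-C5. No bond is broken outright. In `[CH:7]#[N+:1][CH2-:9]` the atom N1 stands in the middle and carries the formal positive charge, with the methine carbon C7 on one side and the methylene carbon C9, which carries the formal negative charge, on the other. In `[CH2:6]=[CH:5]C(=O)c1ccco1` the terminal methylene carbon is C6, and C5 is the carbon that bears the furyl ketone group. Joining C7 to C6 and C9 to C5 puts the atoms C7, N1, C9, C5 and C6 into one ring, so the product `O=C(c1ccco1)[C@H:5]1[CH2:9][N:1]=[CH:7][CH2:6]1` holds a new five-membered ring. As drawn, C6-C5 drops to a single bond in that ring, and the double bond of the ring lies between N1 and C7. The ketone group stays on C5, which becomes a stereocentre. In the transition state, the ketone's carbonyl group is s-cis to the reacting double bond beside it.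

Three things are open. Where on the path does the transition state lie? Do the two new bonds change side by side or one by one? How high is the climb?

Two conventions are needed for what comes next. For the energies, the level is B3LYP-D3(BJ)/def2-SVP in the gas phase and the energies are given in electronic energy, unless something else is named; a barrier is counted from the complex of the two partners. For the bonds, the charges are IAO charges and the bond orders are of Wiberg's kind, in the IAO basis.

The walk starts at the reactant end, and what there is to look at is the pair of distances between the carbon ends of the two molecules. In the calculation, 1% into the stretch of the path in which the bonds change, the electronic energy at B3LYP-D3(BJ)/def2-SVP in the gas phase stands at 0.9 kcal/mol above the complex of the two partners; C7-C6 is 2.62 Å long (bond order 0.12), C9-C5 is 2.93 Å long (0.05).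

Next comes the top of the path. On the question of its place, the transition state lies at 20% of the stretch of the path in which the bonds change. The climb itself comes out as a 2.0 kcal/mol barrier in electronic energy above the complex of the two partners at B3LYP-D3(BJ)/def2-SVP in the gas phase. A single-point energy on the same geometries yields a 3.0 kcal/mol barrier in electronic energy above the complex of the two partners at ωB97M-V/def2-TZVP//B3LYP-D3(BJ)/def2-SVP in the gas phase.

Beyond the top, the thing to look at is again the pair of carbon-carbon contacts, now on the product side, along with the energy that goes with them. The computed path shows that 73% into the stretch of the path in which the bonds change, the electronic energy at B3LYP-D3(BJ)/def2-SVP in the gas phase stands at 32.4 kcal/mol below the complex of the two partners; C7-C6 is 1.56 Å long (bond order 0.96), C9-C5 is 2.23 Å long (0.62).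

There remains the question of sequence for the two new bonds. Counted over the whole stretch, along the path C7-C6 changes before C9-C5.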